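`[H]/[N:6]=[CH:5]/OCC=O`

A: The bonds change within a ring of three atoms at the saddle point: C5, N6 and H5. Look at the reactant, `[H]/[N:6]=[CH:5]/OCC=O`. H5 stands on C5, and C5 is double-bonded to N6, which already carries one hydrogen.

B: And the product?

A: `O=CC[O+]=[C-:5][NH2:6]`. H5 has moved to the neighbouring atom. C5-H5 breaks and N6-H5 forms, in the same step. N6 ends with two hydrogens, and C5 is drawn with a negative formal charge next to an oxygen drawn with a positive one.

B: The oxygen, the methylene group and the aldehyde group take no part in the ring, then. They are drawn with the same connections on both sides.

A: Yes. The whole event is a hydrogen passing from one atom to its direct neighbour.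

B: Then I have questions. How high is the saddle point above the reactant minimum? And how does that number depend on the level chosen for the energy?

A: We need a convention before any energy. For what comes next, the level is B3LYP-D3(BJ)/def2-SVP in the gas phase and the energies are given in electronic energy, unless something else is named; a barrier is counted from the minimum at the reactant end of the path. The saddle point and the minima on both sides were optimised there, and the other levels are single points on those structures.

B: Good. Start with the geometry's own level.

A: For the hydrogen shift the calculation finds a barrier of 83.0 kcal/mol in electronic energy above the minimum at the reactant end of the path at B3LYP-D3(BJ)/def2-SVP in the gas phase.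

B: And where does the path end, relative to its start?

A: The product minimum comes with a 33.7 kcal/mol reaction energy in electronic energy between the minima at the two ends of the path at B3LYP-D3(BJ)/def2-SVP in the gas phase.

B: Now take away the dispersion term.

A: That leaves a barrier of 82.9 kcal/mol in electronic energy above the minimum at the reactant end of the path at B3LYP/def2-SVP//B3LYP-D3(BJ)/def2-SVP in the gas phase. As for the term itself, at B3LYP-D3(BJ)/def2-SVP, in electronic energy, the D3(BJ) dispersion term moves the barrier, counted from the minimum at the reactant end of the path, by 0.1 kcal/mol, which counts as about the same.

B: The reaction energy there?

A: It is a 33.9 kcal/mol reaction energy in electronic energy between the minima at the two ends of the path at B3LYP/def2-SVP//B3LYP-D3(BJ)/def2-SVP in the gas phase.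

B: Then the third level, the one with a different name in both parts.

A: The single points yield a barrier of 83.0 kcal/mol in electronic energy above the minimum at the reactant end of the path at M06-2X/def2-TZVP//B3LYP-D3(BJ)/def2-SVP in the gas phase, along with a 33.0 kcal/mol reaction energy in electronic energy between the minima at the two ends of the path at M06-2X/def2-TZVP//B3LYP-D3(BJ)/def2-SVP in the gas phase.

B: And the shift of the barrier against the geometry's own level?

A: For this saddle point, going from B3LYP-D3(BJ)/def2-SVP to M06-2X/def2-TZVP//B3LYP-D3(BJ)/def2-SVP, in electronic energy in the gas phase, moves the barrier, counted from the minimum at the reactant end of the path, by 0.1 kcal/mol, which counts as about the same.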